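`[H]/N=[C:9](/C)[N:2](C)[CH2:4]CO`

C9-H4 has to be made, and C4-H4 and N2-C9 have to be broken, in `[H]/N=[C:9](/C)[N:2](C)[CH2:4]CO>>C/[N:2]=[CH:4]/CO.[H]/N=[CH:9]\C`. Steps of two public data sets, computed anew, with the same pattern of forming, breaking and order-changing bonds between the same elements make up its class. The reactant `[H]/N=[C:9](/C)[N:2](C)[CH2:4]CO` is an open-chain amidine. C9 is the amidine carbon: it bears a methyl group, a double bond to an imine nitrogen that carries one hydrogen, and a single bond to N2. N2 is a tertiary nitrogen, and besides C9 it bears a methyl group and C4. C4 is a methylene carbon: one of its two hydrogens is H4, and its other neighbours are N2 and the carbon of a hydroxymethyl group. The hydroxyl oxygen stands outside the list of reacting atoms, and so does the imine nitrogen on C9, whose double bond is drawn on both sides of the reaction.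

One molecule enters the step and two leave it. H4 passes from C4 to C9 in the same step in which N2-C9 breaks, and this cut separates the two halves of the amidine. C4-N2 rises to a double bond. At the saddle point the reacting atoms C9, H4, C4 and N2 form a ring of four atoms. Two imines come out. In `C/[N:2]=[CH:4]/CO` the new feature is the double bond C4-N2, with C4 now bearing a single hydrogen beside the hydroxymethyl group. In `[H]/N=[CH:9]\C` the new feature is C9-H4, with C9 now bearing the former H4 in the place of N2. Electronic energies in the gas phase, barriers from the minimum at the reactant end of the path; both levels on geometries from B3LYP-D3(BJ)/def2-SVP. This step's barrier is 95.8 kcal/mol at B3LYP/def2-SVP and 95.5 kcal/mol at B3LYP-D3(BJ)/def2-SVP: it moves by -0.3 kcal/mol. The class's own record, 86 steps computed alike: a median move of -0.3 kcal/mol, eight of ten from -0.7 kcal/mol to +0.2 kcal/mol: this step lies inside that span. A small median move, -0.3 kcal/mol: what counts on a next step of this class computed alike is the allowance, 0.5 kcal/mol around the barrier at B3LYP/def2-SVP with the median added: it held in eight of ten or more of these steps. For this step the sum is 95.5 kcal/mol and the barrier at B3LYP-D3(BJ)/def2-SVP 95.5 kcal/mol: 0.0 kcal/mol apart, within the allowance; taken as it is, the barrier at B3LYP/def2-SVP misses that at B3LYP-D3(BJ)/def2-SVP by 0.3 kcal/mol; this step is itself among the 86 steps counted.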